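`C[C-:9]([N+:7]#[C:5][O-])[NH+:1]=[CH2:4]`

A: Start with the bonds. C5-H1 forms and N1-H1 breaks. The hydrogen H1 leaves the nitrogen N1 and ends on the carbon C5. The reactant is `C[C-:9]([N+:7]#[C:5][O-])[NH+:1]=[CH2:4]` and the product is `C/[C:9](=[N:7]/[CH:5]=O)[N:1]=[CH2:4]`.

B: Let me read the connectivity. N1 carries H1 and a formal positive charge, and it is double-bonded to the methylene carbon C4. N1 is also joined to C9, which is drawn with a negative charge and bears the methyl group. C9 is joined to N7, and N7 to C5, which holds the oxygen drawn with a negative charge.

A: Yes. So the chain from donor to acceptor runs N1, C9, N7, C5, and H1 travels from one end of it to the other. In the product every formal charge is gone.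

B: What does the skeleton do as drawn?

A: C9-N7 rises to a double bond. C5-N7 drops to a single bond. C5 becomes a formyl carbon, with the former H1 on it and a double bond to oxygen.

B: Then the open questions. Where on the path does the transition state lie? How high is it? And how do the breaking bond and the forming bond stand against each other at the top?

A: Conventions, then the path. On the bond orders, the bond orders are of Wiberg's kind, in the IAO basis and the charges are IAO charges. On the energies, unless something else is named, an energy here is an electronic energy at B3LYP-D3(BJ)/def2-SVP in the gas phase, and a barrier is counted from the minimum at the reactant end of the path.

B: Go to the reactant end of the stretch, and look at how distant H1 is from C5 while it is held by N1.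

A: In the calculation, 1% into the stretch of the path in which the bonds change, the electronic energy at B3LYP-D3(BJ)/def2-SVP in the gas phase stands at 19.8 kcal/mol above the minimum at the reactant end of the path; C5-H1 is 2.07 Å long (bond order 0.04), N1-H1 is 1.06 Å long (0.82).

B: Next thing to look for is the top itself. Where is it?

A: Along this coordinate, the transition state comes at 42% of the stretch of the path in which the bonds change. And judged by how far the bond changes have come, the transition state is early.

B: What does H1 look like there, between its two partners?

A: The computed geometry answers that: 42% into the stretch of the path in which the bonds change, the electronic energy at B3LYP-D3(BJ)/def2-SVP in the gas phase stands at 29.7 kcal/mol above the minimum at the reactant end of the path; C5-H1 is 1.59 Å long (bond order 0.29), N1-H1 is 1.23 Å long (0.54).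

B: That is the height at the level of the geometry. State it as a barrier, with the second level beside it.

A: The climb comes out as a barrier in electronic energy above the minimum at the reactant end of the path at B3LYP-D3(BJ)/def2-SVP in the gas phase that comes to 29.7 kcal/mol. The single-point refinement yields a barrier in electronic energy above the minimum at the reactant end of the path at ωB97M-V/def2-TZVP//B3LYP-D3(BJ)/def2-SVP in the gas phase that comes to 31.4 kcal/mol.

B: Now the two bonds to H1 against each other. Which one has come further at the top?

A: By the bond orders, at the transition state, N1-H1 and C5-H1 are about equally far along.

B: And their midpoints along the stretch?

A: For the breaking bond, N1-H1 reaches half of its change at 48% of the stretch of the path in which the bonds change. For the forming one, C5-H1 reaches half of its change at 51% of that stretch.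

B: Is there any resting place for H1 between N1 and C5?

A: As for the profile, the path runs in one stage.

B: Then finish at the product end. Look at H1 on its new carbon, and at its distance from the nitrogen it left.

A: At that end, 100% into the stretch of the path in which the bonds change, the electronic energy at B3LYP-D3(BJ)/def2-SVP in the gas phase stands at 3.7 kcal/mol above the minimum at the reactant end of the path; C5-H1 is 1.12 Å long (bond order 0.85), N1-H1 is 1.92 Å long (0.04).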